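`FC(F)(F)[C:3]#[N+:5][S-:9].COC[C:7](c1ncco1)=[O:2]`

Which bonds have to be made and broken between C3, N5 and S9 of one molecule and C7 and O2 of the other? Read the step as drawn: `FC(F)(F)[C:3]#[N+:5][S-:9].COC[C:7](c1ncco1)=[O:2]>>COC[C@:7]1(c2ncco2)[S:9][N:5]=[C:3](C(F)(F)F)[O:2]1`. The step drawn here, read from left to right, is a 1,3-dipolar cycloaddition of a nitrile sulfide to a carbonyl group.

What are the two molecules on the left? The first, `FC(F)(F)[C:3]#[N+:5][S-:9]`, is the nitrile sulfide: C3 carries a trifluoromethyl group and a triple bond to N5, N5 bears a formal positive charge, and S9, at the end of the chain, bears a formal negative charge. The second, `COC[C:7](=[O:2])c1ncco1`, is a ketone: C7 carries a methoxymethyl group and an oxazole ring, attached at the ring carbon between its nitrogen and its oxygen, and O2 is the carbonyl oxygen. What stands on the right? You find one molecule, `COC[C@@]1(c2ncco2)OC(C(F)(F)F)=NS1`, with a new five-membered ring that holds one oxygen, one sulfur, one nitrogen and two carbons.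

Which ends meet? C3-O2 forms, joining the nitrile carbon to the carbonyl oxygen. The other new bond is S9-C7, joining the sulfur to the carbonyl carbon. And what is broken? You lose no connection outright: O2-C7 drops to a single bond, and C3-N5, triple on the left, is double on the right. N5 and S9 carry no formal charge on the right. C7 now has four different groups and is drawn with a defined configuration.

Geometries, harmonic frequencies and energies are all computed at B3LYP-D3(BJ)/def2-SVP in the gas phase; the two reaction energies told here are taken between the separate, relaxed molecules of the two sides, as the product side's energy less the reactant side's; throughout this class two molecules become one; free energies are for ideal gases at 298.15 K, each species at 1 atm. This step's reaction energy is -36.8 kcal/mol in electronic energy and -20.1 kcal/mol in free energy: a correction of +16.7 kcal/mol. By itself the entropy term is +14.6 kcal/mol: of two molecules' translation and rotation only one molecule's is left in the product; zero-point energy and thermal enthalpy make up the other +2.1 kcal/mol of the correction. Taking every class together, over 22,021 computed steps in which two molecules become one, none larger than 28 non-hydrogen atoms, the corrections centre on a median of +18.1 kcal/mol, with four in five between +16.1 kcal/mol and +19.7 kcal/mol; so a step of no known class is estimated by its electronic reaction energy plus 18.1 kcal/mol, with 2.0 kcal/mol as the margin. That count is mostly of cycloadditions, though, and a whole class of any kind can lie outside its margin, often at about 15 kcal/mol. +17.1 kcal/mol is the median correction of 63 counted steps of this one class; four in five of them lie from +15.7 kcal/mol to +18.1 kcal/mol; the step told here stands inside that range. The reaction energy in free energy of a further step of this class is estimated by its electronic reaction energy plus 17.1 kcal/mol, the margin being 1.4 kcal/mol (how far that range reaches from its median); neither margin says how accurate a reaction energy is at this level: each measures the spread of the correction. On this step the coarser rule gives -18.7 kcal/mol against -20.1 kcal/mol computed: 1.4 kcal/mol apart, inside the coarser rule's margin of 2.0 kcal/mol. By the class's median, -36.8 kcal/mol plus 17.1 kcal/mol, the estimate for this step is -19.7 kcal/mol: a gap of 0.4 kcal/mol to the computed -20.1 kcal/mol, inside the class's margin of 1.4 kcal/mol; the nearer estimate is the class's. B3LYP-D3(BJ)/def2-SVP puts this step's electronic reaction energy too high: on the same geometries ωB97M-V/def2-TZVP gives -46.4 kcal/mol.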